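Question: for the cycloaddition `CC(=O)O[C:1]([CH:2]=[CH2:3])=[CH2:5].O=[N+]([O-])[CH:9]=[CH2:4]>>CC(=O)O[C:1]1=[CH:2][CH2:3][CH2:4][C@@H:9]([N+](=O)[O-])[CH2:5]1`, how high is the barrier, and how does the number depend on the level at which the energy is taken?

Two bonds have to be made, and none has to be broken outright. C3-C4 forms between the methylene end of the vinyl group in `CC(=O)O[C:1]([CH:2]=[CH2:3])=[CH2:5]` and the methylene end of `O=[N+]([O-])[CH:9]=[CH2:4]`. C5-C9 forms between the other methylene end of the four-carbon chain and the carbon that bears the nitro group. The bonds that lie between these ends are redrawn in the same step. C3-C2 drops to a single bond, C1-C5 drops to a single bond, and C4-C9 drops to a single bond. C2-C1 rises to a double bond. The acetoxy group stays on C1 throughout, and the nitro group stays on C9. The product `CC(=O)O[C:1]1=[CH:2][CH2:3][CH2:4][C@@H:9]([N+](=O)[O-])[CH2:5]1` is a six-membered carbocycle in which C9 has become a stereocentre.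

At the saddle point the reacting atoms C1, C2, C3, C4, C9 and C5 form a ring of six atoms, and the arrangement located is the exo one. The saddle point and the minima on both sides were optimised at B3LYP-D3(BJ)/def2-SVP in the gas phase; each further level is a single point on those structures.

How high does the saddle point lie above the two separate molecules? Which sign has the reaction energy? By how much does each further level shift the barrier? For what comes next, energies are given in electronic energy at B3LYP-D3(BJ)/def2-SVP in the gas phase, unless something else is named, and a barrier is counted from the separated molecules.

At the geometry's own level the calculation gives a barrier in electronic energy above the separated molecules at B3LYP-D3(BJ)/def2-SVP in the gas phase that comes to 6.3 kcal/mol. For the whole step it finds a reaction energy of -51.5 kcal/mol in electronic energy between the separate, relaxed molecules of the two sides at B3LYP-D3(BJ)/def2-SVP in the gas phase.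

The levels come next, one name after another, beginning with the one that keeps the basis set of the optimisation. Here the single points yield a barrier in electronic energy above the separated molecules at ωB97X-D/def2-SVP//B3LYP-D3(BJ)/def2-SVP in the gas phase that comes to 10.5 kcal/mol. Against the starting value, in electronic energy in the gas phase, the change from B3LYP-D3(BJ)/def2-SVP to ωB97X-D/def2-SVP//B3LYP-D3(BJ)/def2-SVP raises the barrier, counted from the separated molecules, by 4.2 kcal/mol. The step as a whole has a reaction energy of -59.4 kcal/mol in electronic energy between the separate, relaxed molecules of the two sides at ωB97X-D/def2-SVP//B3LYP-D3(BJ)/def2-SVP in the gas phase.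

The next name keeps this functional and changes the basis set. The result is a barrier in electronic energy above the separated molecules at ωB97X-D/6-311+G(d,p)//B3LYP-D3(BJ)/def2-SVP in the gas phase that comes to 11.8 kcal/mol. As for the shift, in electronic energy in the gas phase, the change from B3LYP-D3(BJ)/def2-SVP to ωB97X-D/6-311+G(d,p)//B3LYP-D3(BJ)/def2-SVP raises the barrier, counted from the separated molecules, by 5.5 kcal/mol. The two sides are separated by a reaction energy of -54.9 kcal/mol in electronic energy between the separate, relaxed molecules of the two sides at ωB97X-D/6-311+G(d,p)//B3LYP-D3(BJ)/def2-SVP in the gas phase.

Two levels remain, and they share one basis set. One of them leads to a barrier in electronic energy above the separated molecules at M06-2X/def2-TZVP//B3LYP-D3(BJ)/def2-SVP in the gas phase that comes to 11.4 kcal/mol. Set beside the geometry's own level, in electronic energy in the gas phase, the change from B3LYP-D3(BJ)/def2-SVP to M06-2X/def2-TZVP//B3LYP-D3(BJ)/def2-SVP raises the barrier, counted from the separated molecules, by 5.1 kcal/mol. It comes with a reaction energy of -51.2 kcal/mol in electronic energy between the separate, relaxed molecules of the two sides at M06-2X/def2-TZVP//B3LYP-D3(BJ)/def2-SVP in the gas phase.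

The other one returns a barrier in electronic energy above the separated molecules at ωB97M-V/def2-TZVP//B3LYP-D3(BJ)/def2-SVP in the gas phase that comes to 12.5 kcal/mol. The step is assigned a reaction energy of -53.2 kcal/mol in electronic energy between the separate, relaxed molecules of the two sides at ωB97M-V/def2-TZVP//B3LYP-D3(BJ)/def2-SVP in the gas phase. For the shift of the barrier, in electronic energy in the gas phase, the change from B3LYP-D3(BJ)/def2-SVP to ωB97M-V/def2-TZVP//B3LYP-D3(BJ)/def2-SVP raises the barrier, counted from the separated molecules, by 6.2 kcal/mol.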